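`C[S@:6](=[O:9])[S:8][CH2:5]CC#N`

A: Start with the left side. S6 carries a methyl group and the oxygen O9, and it is joined to S8. S8 leads on to C5, which bears H5 and a two-carbon chain ending in the cyano group. The step as drawn is `C[S@:6](=[O:9])[S:8][CH2:5]CC#N>>C[S:6][OH:9].N#CC[CH:5]=[S:8]`.

B: Which bonds have to change?

A: H5-O9 forms, while H5-C5 and S8-S6 break. C5-S8 rises to a double bond and S6-O9 drops to a single bond. The methyl group stays on S6, and the cyano chain stays on C5. As drawn, from left to right, this step is a syn elimination of a thiosulfinate over five centres, giving a thiocarbonyl compound and a sulfenic acid.

B: So the hydrogen ends up on O9 in `CSO`, and C5 and S8 leave as `N#CCC=S`. What does the saddle point look like?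

A: At the saddle point H5, C5, S8, S6 and O9 form a ring of five atoms. That saddle point and the minima on both sides were optimised at B3LYP-D3(BJ)/def2-SVP, and every other level is a single point on those geometries.

B: Two questions, then. How high is this saddle point above the reactant, and how far does that number differ from level to level? Give me the differences before the barriers.

A: Energies are given in electronic energy at B3LYP-D3(BJ)/def2-SVP in the gas phase and a barrier is counted from the reactant at its lowest located minimum, unless something else is named. Begin with the level that has the same name minus the dispersion term.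

B: What does a single point at B3LYP/def2-SVP do to the barrier?

A: Going from B3LYP-D3(BJ)/def2-SVP to B3LYP/def2-SVP//B3LYP-D3(BJ)/def2-SVP, in electronic energy in the gas phase, moves the barrier, counted from the reactant at its lowest located minimum, by 0.0 kcal/mol: the two values count as about the same.

B: And PBE0-D3(BJ)/def2-SVP?

A: Going from B3LYP-D3(BJ)/def2-SVP to PBE0-D3(BJ)/def2-SVP//B3LYP-D3(BJ)/def2-SVP, in electronic energy in the gas phase, moves the barrier, counted from the reactant at its lowest located minimum, by 0.1 kcal/mol: the two values count as about the same.

B: And ωB97X-D/def2-SVP?

A: Going from B3LYP-D3(BJ)/def2-SVP to ωB97X-D/def2-SVP//B3LYP-D3(BJ)/def2-SVP, in electronic energy in the gas phase, raises the barrier, counted from the reactant at its lowest located minimum, by 2.7 kcal/mol.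

B: Now the barriers themselves, level by level.

A: With the saddle point and the minima on both sides kept as optimised at B3LYP-D3(BJ)/def2-SVP, the barrier in electronic energy above the reactant at its lowest located minimum in the gas phase comes to 16.1 kcal/mol at B3LYP-D3(BJ)/def2-SVP, 16.1 kcal/mol at B3LYP/def2-SVP, 16.2 kcal/mol at PBE0-D3(BJ)/def2-SVP and 18.8 kcal/mol at ωB97X-D/def2-SVP.

B: What about the two sides of the equation, the reactant against the two products?

A: For the step as drawn, the calculation arrives at a 21.0 kcal/mol reaction energy in electronic energy between the separate, relaxed molecules of the two sides at B3LYP-D3(BJ)/def2-SVP in the gas phase. Next comes a 13.6 kcal/mol reaction energy in electronic energy between the separate, relaxed molecules of the two sides at B3LYP/def2-SVP//B3LYP-D3(BJ)/def2-SVP in the gas phase. After that stands a 23.6 kcal/mol reaction energy in electronic energy between the separate, relaxed molecules of the two sides at PBE0-D3(BJ)/def2-SVP//B3LYP-D3(BJ)/def2-SVP in the gas phase. The remaining level gives a 17.2 kcal/mol reaction energy in electronic energy between the separate, relaxed molecules of the two sides at ωB97X-D/def2-SVP//B3LYP-D3(BJ)/def2-SVP in the gas phase. Outside that comparison, ωB97M-V/def2-TZVP, which benchmarks usually find more accurate, gives this step a barrier of 26.1 kcal/mol and a reaction energy of +23.7 kcal/mol on the same geometries.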